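In `CC(C)(C)[N+:5](=[CH2:3])[O-:6]` a tert-butyl group sits on N5, and the same nitrogen carries O6 and the methylene carbon C3; N5 bears the formal plus charge and O6 the formal minus charge. In `N#CC[CH:9]=[CH2:8]` the cyanomethyl group sits on the alkene carbon C9, and its neighbour C8 is a methylene end. The product drawn for these two is `CC(C)(C)[N:5]1[CH2:3][C@H:9](CC#N)[CH2:8][O:6]1`.

The step drawn here, read from left to right, is a 1,3-dipolar cycloaddition of a nitrone to an alkene.

Which bonds must change to get from one side to the other? Two bonds form: C3-C9 joins the methylene carbon of one partner to the carbon with the cyanomethyl group, and O6-C8 joins the oxygen to the methylene end. C3-N5 drops to a single bond, and so does C9-C8. The product holds a ring of five atoms: N5, C3, C9, C8 and O6, with no formal charge left on N5 or O6.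

Where does the saddle point of this step come from? It and the minima on both sides were optimised at B3LYP-D3(BJ)/def2-SVP in the gas phase, and the other levels below are single points on those geometries. At the saddle point the reacting atoms form a ring of five atoms, and the shape is endo.

Two questions are open: how high is the barrier, and how far does its number differ from level to level? What follows is electronic energy at B3LYP-D3(BJ)/def2-SVP in the gas phase, with each barrier counted from the separated molecules, wherever nothing else is named. The calculation gives a barrier of 7.8 kcal/mol above the separated molecules, in electronic energy at B3LYP-D3(BJ)/def2-SVP in the gas phase. For the step as a whole it has a -31.1 kcal/mol reaction energy between the separate, relaxed molecules of the two sides, in electronic energy at B3LYP-D3(BJ)/def2-SVP in the gas phase.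

What stands at B3LYP-D3(BJ)/def2-TZVP, which keeps B3LYP-D3(BJ) and brings in another basis set? This single point gives a barrier of 13.0 kcal/mol above the separated molecules, in electronic energy at B3LYP-D3(BJ)/def2-TZVP//B3LYP-D3(BJ)/def2-SVP in the gas phase. The whole step comes out with a -24.7 kcal/mol reaction energy between the separate, relaxed molecules of the two sides, in electronic energy at B3LYP-D3(BJ)/def2-TZVP//B3LYP-D3(BJ)/def2-SVP in the gas phase. Set against B3LYP-D3(BJ)/def2-SVP, B3LYP-D3(BJ)/def2-TZVP//B3LYP-D3(BJ)/def2-SVP raises the barrier, counted from the separated molecules, by 5.2 kcal/mol; both barriers are in electronic energy in the gas phase.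

The remaining level, M06-2X/6-311+G(d,p), brings another functional and another basis set at once. What does it give for the same saddle point? Its single point yields a barrier of 12.1 kcal/mol above the separated molecules, in electronic energy at M06-2X/6-311+G(d,p)//B3LYP-D3(BJ)/def2-SVP in the gas phase. For the whole step there is a -35.2 kcal/mol reaction energy between the separate, relaxed molecules of the two sides, in electronic energy at M06-2X/6-311+G(d,p)//B3LYP-D3(BJ)/def2-SVP in the gas phase. Set against B3LYP-D3(BJ)/def2-SVP, M06-2X/6-311+G(d,p)//B3LYP-D3(BJ)/def2-SVP raises the barrier, counted from the separated molecules, by 4.3 kcal/mol; both barriers are in electronic energy in the gas phase.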